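`CO[C:9](C)=[C:1]=O.C1CC1[CH:2]=[O:8]>>CO[C@@:9]1(C)[C:1](=O)[O:8][C@@H:2]1C1CC1`

`CC(C)[C:9](C)=[C:1]=O.C1CC1[CH:2]=[O:8]>>CC(C)[C@@:9]1(C)[C:1](=O)[O:8][C@@H:2]1C1CC1`

The two reactions shown share their class: either one, taken from left to right as drawn, is a [2+2] cycloaddition of a ketene with a carbonyl compound to a beta-lactone.

The single change between the two structures is the group on C9: the methoxy member carries a methoxy group there, bound through its oxygen, and the isopropyl member an isopropyl group, bound through its central carbon. On the left-hand side of each reaction stand two separate molecules. One is the ketene, in which C9 is doubly bonded to C1 and bears a methyl group beside the varied group. The other is the carbonyl compound, an aldehyde in which C2 carries a cyclopropyl ring and is doubly bonded to O8. On the right-hand side stands one molecule, the beta-lactone, built on a four-membered ring. That ring runs through C9, C1, O8 and C2. For both members, two bonds are new on the right-hand side: C9-C2 and C1-O8. C9-C1 drops to a single bond, and C2-O8 drops to a single bond. The varied group sits on C9 itself, one of the atoms whose bonds change: on the left-hand side C9 is the ketene carbon bonded to C1, and on the right-hand side it is the ring carbon bonded to both C1 and C2.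

Both reaction energies are defined alike: the difference between the separate, relaxed molecules of the two sides, with the left-hand side subtracted; gas phase and electronic energy are common to the four reaction energies; structures are not part of the comparison: reactants and products are those optimised at B3LYP-D3(BJ)/def2-SVP for both levels; two reaction energies within 1.0 kcal/mol of each other are too close to call; otherwise the more negative one is named as the lower.

At M06-2X/def2-TZVP the reaction energy of the methoxy member is -38.7 kcal/mol and that of the isopropyl member -31.4 kcal/mol: the methoxy member is lower in reaction energy by 7.3 kcal/mol.

For the reaction energy at ωB97M-V/def2-TZVP the calculation returns -40.8 kcal/mol for the methoxy member and -33.8 kcal/mol for the isopropyl member: the methoxy member is lower in reaction energy by 7.0 kcal/mol.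

The difference, the isopropyl member's reaction energy less the methoxy member's, is itself a reaction energy: that of a formal exchange, the isopropyl member's reaction run forwards and the methoxy member's run backwards.

On going from M06-2X/def2-TZVP to ωB97M-V/def2-TZVP the reaction energy of the methoxy member shifts by -2.1 kcal/mol, the one of the isopropyl member by -2.4 kcal/mol; the difference between the two changes by 0.3 kcal/mol, from +7.3 kcal/mol to +7.0 kcal/mol.

The count for this class covers 461 pairs built from 357 reactions: by size, reaction energies shift by 1.6 kcal/mol in the median and differences change by 0.3 kcal/mol; eight in ten differences change by no more than 0.5 kcal/mol; ranking is possible at M06-2X/def2-TZVP for 388 pairs: at ωB97M-V/def2-TZVP the ranking comes out the same in 384, opposite in none, too close to call in 4; this pair was itself counted for the class.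

If a further pair from the class is to be judged, take the difference at ωB97M-V/def2-TZVP to be its value at M06-2X/def2-TZVP: within 0.5 kcal/mol of that value eight times out of ten; in 384 of the 388 ranked pairs the lower member stays the same; for a single reaction energy the median shift is 1.6 kcal/mol: at least twice a difference's 0.3 kcal/mol; agreement between the two settings is counted; the accuracy of either level is a separate matter.

For this pair the rule is off by 0.3 kcal/mol, a miss within the 0.5 kcal/mol that covers eight pairs in ten; and the methoxy member keeps the lower reaction energy from M06-2X/def2-TZVP to ωB97M-V/def2-TZVP.

How often such an estimate holds was counted on some computed cases of the class; for further cases it may hold less often.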